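`CC[C:1](C)=[N+:2]=[N-:8].c1csc([C:5]#[CH:6])c1>>CC[C@:1]1(C)[N:2]=[N:8][C:5](c2cccs2)=[CH:6]1`

`CC[C:1](C)=[N+:2]=[N-:8].C[C:5]#[CH:6]>>CC[C@@:1]1(C)[N:2]=[N:8][C:5](C)=[CH:6]1`

Each of the two reactions drawn here, read from left to right, is a 1,3-dipolar cycloaddition of a diazo compound to an alkyne.

The single change between the two drawings is the group on C5: the 2-thienyl member has a thiophene ring there, joined through the ring carbon next to sulfur, and the methyl member has a methyl group. Everything else is shared. The diazo compound is the same in both: C1 carries a methyl and an ethyl group and is double-bonded to N2, which is double-bonded to the terminal N8, with a formal plus on N2 and a formal minus on N8. The alkyne in each member is terminal: C5 is triple-bonded to C6, and C6 keeps its hydrogen. Two bonds form, C1-C6 and N8-C5, and none breaks as drawn. C1-N2 drops to a single bond, and C6-C5 drops to a double bond. C5 is itself a reacting atom, so the varied group sits directly on an atom that gains a bond. The product of each member is a five-membered ring of C1, N2, N8, C5 and C6, with a double bond between the two nitrogens and another between C5 and C6. C1 ends up as a ring carbon with four single bonds, still carrying its methyl and ethyl groups.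

A gap is called only where it is larger than 1.0 kcal/mol; the barriers are told in electronic energy, all of them at B3LYP-D3(BJ)/def2-SVP; for either member a barrier is the height above the separated molecules; one set of geometries, from the gas phase, serves both media.

In the gas phase the calculation gives 6.9 kcal/mol for the 2-thienyl member and 10.3 kcal/mol for the methyl member; the gap is 3.4 kcal/mol, and the lower barrier is the 2-thienyl member's.

In a conductor-like polarizable continuum model of acetonitrile one finds a barrier of 7.6 kcal/mol for the 2-thienyl member and of 11.8 kcal/mol for the methyl member; the 2-thienyl member's is the lower by 4.2 kcal/mol.

The barriers move by +0.7 kcal/mol for the 2-thienyl member and by +1.5 kcal/mol for the methyl member between the gas phase and the conductor-like model of acetonitrile: the gap (the methyl member's barrier less the 2-thienyl member's) goes from +3.4 kcal/mol to +4.2 kcal/mol and so moves by 0.8 kcal/mol.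

Across 326 counted pairs of 312 reactions in this class, 1.5 kcal/mol is the median size of a barrier's move and 0.6 kcal/mol that of a gap's; eight of ten gaps move by 1.4 kcal/mol or less; where the gap is called in the gas phase, in 225 pairs, the order holds in the conductor-like model of acetonitrile in 203, turns in 1 and is too close to call in 21; the count holds this pair too.

With a further pair of the class in view, carry the gap over from the gas phase to the conductor-like model of acetonitrile unchanged and allow 1.4 kcal/mol, which covers eight cases of ten; a barrier by itself moves by 1.5 kcal/mol in the median, at least twice as far as a gap (0.6 kcal/mol); none of these numbers says how accurate the continuum model is.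

The gap of this pair moves by 0.8 kcal/mol, which lies within the 1.4 kcal/mol of eight in ten; and the order stands: the lower barrier is the 2-thienyl member's in the gas phase and in the conductor-like model of acetonitrile.

How often such an estimate holds was counted on some computed cases of the class; for further cases it may hold less often.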